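The structure is `Cc1c[cH:4][c:9](-[n:6]2[n:3]c(-c3nnc(Nc4cccc(C(F)(F)F)c4)s3)c(=O)c[c:5]2[CH3:7])[c:8]([CH3:2])c1`. Energies and coordinates come from OrbMol v2, which is a neural network potential. At the far end of the drawing, a trifluoromethyl group sits on a benzene ring, and an amine nitrogen joins that ring to a thiadiazole ring, which holds a sulfur atom and a pair of adjacent nitrogen atoms. The thiadiazole ring bonds in turn to a pyridazinone ring, at the carbon between N3 and the carbonyl carbon. In this ring N3 and N6 are neighbours, and the carbonyl group stands opposite N6. N6 carries the last ring, a benzene ring with a further methyl group opposite C9, through the bond N6-C9. The turn takes place about this bond, and the whole chain out to the trifluoromethyl group travels with the pyridazinone ring. What happens here is a rotation about the bond linking two aromatic rings, through the plane. Around N6-C9, C5 bears a methyl group, N3 is bare, C8 bears a methyl group and C4 bears a hydrogen. The drawing leaves several matters open. Which edge meets which during the passage? How far do the ring planes swing? How near do the atoms on each edge come, and does the frame around N6-C9 give way? How tall is the barrier, and do the forms on either side lie level? At the transition state C5 faces C4 and N3 faces C8. The angle between the two ring planes is about 75° before the turn, 1° at the saddle and about 75° after the turn. The dihedral angle C5-N6-C9-C8 is 179° at the transition state. On the edge where C5 faces C4, the closest contact at the saddle point is H7···H4 at 1.89 Å. At the transition state, where N3 meets C8, N3···H2 is down to 2.45 Å. At the transition state the angle C5-N6-C9 comes to 129°; it is 123° before the turn and 122° after the turn. N6-C9 runs from 1.44 Å through 1.47 Å at the transition state to 1.44 Å. The potential was trained to match ωB97M-V/def2-TZVPD. The energies come last. The zero is the starting form, with gas-phase electronic energy. The passage requires a climb of 17.1 kcal/mol to the saddle point. One starting conformer lies behind the barrier. The end minus the start comes to 0.0 kcal/mol, and the two count as level. A second flat form, C5 beside C8, was left out.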